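`CC[S@@:6](=O)c1ccccc1F.C[C:4](=[O:1])[O:7][OH:2]`

Sulfur S6 of `CC[S@@:6](=O)c1ccccc1F` carries an ethyl group, one oxygen and a benzene ring, and that ring has a fluorine on the carbon next to the one bonded to S6. In `C[C:4](=[O:1])[O:7][OH:2]` the carbon C4 carries a methyl group, a double bond to O1 and a single bond to O7; O7 is joined to O2, and O2 carries the hydrogen H2. The whole step as drawn is `CC[S@@:6](=O)c1ccccc1F.C[C:4](=[O:1])[O:7][OH:2]>>CC[S@@:6](=O)(c1ccccc1F)=[O:2].C[C:4]([OH:1])=[O:7]`. As drawn, from left to right, this step is an oxidation of a sulfoxide to a sulfone by a peracid. The barrier is computed for the neutral sulfoxide and the neutral peracid in the gas phase, so it gives no rate, and this step alone does not show how a sulfoxide compares with its sulfide.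

The oxygen that passes to sulfur is O2, the outer atom of the peroxide link and the one bearing H2. The S6-O2 bond forms at a sulfur that holds one oxygen in the starting molecule. On the peracid side, the O2-O7 bond breaks, which parts O2 from the rest of the peracid. O2 also gives up its hydrogen: the O2-H2 bond breaks and the H2-O1 bond forms, placing that hydrogen on the oxygen that was double-bonded to C4. The two oxygens on C4 then trade roles: C4-O1 drops to a single bond, and O7-C4 rises to a double bond. The sulfone `CC[S:6](=O)(=[O:2])c1ccccc1F` has two oxygens on S6, and `CC(=O)O` is the acid left from the peracid.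

Geometries from B3LYP-D3(BJ)/def2-SVP; on them electronic energies in the gas phase, barriers from the separated molecules. 13.8 kcal/mol at B3LYP/def2-SVP, 9.1 kcal/mol at B3LYP-D3(BJ)/def2-SVP: this step's barrier moves by -4.7 kcal/mol between the two. In its class, 44 steps computed alike, the same change comes to -4.5 kcal/mol in the median and to between -5.2 kcal/mol and -3.3 kcal/mol in eight of ten: this step lies inside that span. Take the barrier at B3LYP/def2-SVP of a next step computed alike and add the median of its class; the barrier at B3LYP-D3(BJ)/def2-SVP should lie within 1.2 kcal/mol of that: of the steps counted, eight of ten or more bear that out. Taken as it is, this step's barrier at B3LYP/def2-SVP misses the one at B3LYP-D3(BJ)/def2-SVP by 4.7 kcal/mol; the class's median added gives a sum of 9.3 kcal/mol, 0.2 kcal/mol away: within the allowance. This step belongs to the 44 steps counted.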